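`CC(=O)N1[CH2:8][CH:3]=[C:7](C)[CH2:4]1>>CC(=O)n1[cH:8][cH:3][c:7](C)[cH:4]1.[H][H]`

`CO[C:7]1=[CH:3][CH2:8]N(C(C)=O)[CH2:4]1>>CO[c:7]1[cH:3][cH:8]n(C(C)=O)[cH:4]1.[H][H]`

The two reactions shown share their class: either one, taken from left to right as drawn, is a loss of dihydrogen from a five-membered ring (a 1,4-elimination across the ring).

One swap separates the two structures: C7 carries a methyl group in the methyl member and a methoxy group, bound through its oxygen, in the methoxy member. Left-hand side, in both members: one molecule, a ring made of the nitrogen, C8, C3, C7 and C4, with an acetyl group on the nitrogen. C8 and C4 are the two ring carbons bonded to that nitrogen; C8 bears H8, C4 bears H4, and each has two hydrogens here. The ring's one double bond lies between C3 and C7. Right-hand side: two molecules, dihydrogen and the ring, where C8 and C4 each have one hydrogen left.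

The bonds, same for both members: H8-H4 forms, H8-C8 breaks, C4-H4 breaks. In the ring, C8-C3 rises to a double bond, C7-C4 rises to a double bond, and C3-C7 drops to a single bond.

Where the group sits, on either side: on C7, the atom shared by C3-C7 and C7-C4. C7 is next to C4, which gives up H4, and two bonds from C8, which gives up H8.

Gas phase and electronic energy are common to the four reaction energies; one definition serves both members: right-hand side less left-hand side, taken between the separate, relaxed molecules of the two sides; reaction energies are ranked with their signs, the more negative being the lower, and not ranked at 1.0 kcal/mol or less apart; the same structures, those optimised at B3LYP-D3(BJ)/def2-SVP, are used at both levels.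

The methyl member has a reaction energy of 16.9 kcal/mol at B3LYP-D3(BJ)/def2-SVP, the methoxy member one of 19.7 kcal/mol, so that the methyl member lies 2.8 kcal/mol lower.

At ωB97M-V/def2-TZVP, 18.3 kcal/mol is computed as the reaction energy of the methyl member, 21.4 kcal/mol as that of the methoxy member; the two differ by 3.1 kcal/mol, with the methyl member the lower.

The difference, the methoxy member's reaction energy less the methyl member's, is itself a reaction energy: that of a formal exchange, the methoxy member's reaction run forwards and the methyl member's run backwards.

As the level changes, the methyl member's reaction energy shifts by +1.4 kcal/mol, the methoxy member's by +1.7 kcal/mol; the difference between the two changes by 0.3 kcal/mol, from +2.8 kcal/mol to +3.1 kcal/mol.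

From 178 reactions of this class 213 pairs were formed and counted: a reaction energy shifts by 1.5 kcal/mol in the median, a difference by 0.1 kcal/mol (sizes only); eight in ten differences change by 0.3 kcal/mol at most; of 88 pairs with a lower member at B3LYP-D3(BJ)/def2-SVP, that member is still the lower at ωB97M-V/def2-TZVP in 83, the other one in none, and the call is too close in 5; that count includes this pair.

Given a further pair from this class, take the difference at ωB97M-V/def2-TZVP to be its value at B3LYP-D3(BJ)/def2-SVP: within 0.3 kcal/mol of that value eight times out of ten; the lower member stays the lower in 83 of 88 pairs that can be ranked; the 0.1 kcal/mol of a difference compares with 1.5 kcal/mol for a reaction energy on its own: at least double; agreement between the two settings is counted; the accuracy of either level is a separate matter.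

In this pair the difference changes by 0.3 kcal/mol, within the rule's 0.3 kcal/mol; the methyl member stays the lower member, at B3LYP-D3(BJ)/def2-SVP and at ωB97M-V/def2-TZVP.

How often such an estimate holds was counted on some computed cases of the class; for further cases it may hold less often.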